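The problem as set: for the rearrangement `C/[CH:1]=[C:6](/C)[CH:3](O)[NH2:8]>>C[CH:1](/[C:6](C)=[CH:3]/O)[NH2:8]`, how high is the barrier, and where between the two sides does the transition state stand? On the convention of the answer: energies are given in electronic energy at B3LYP-D3/TZVP in the gas phase, unless something else is named, and a barrier is counted from the reactant as the data set optimised it on its own. The energies are the RGD1 data set's own, at B3LYP-D3/TZVP; the set assigned the saddle point to this reaction with a trained classifier and reports no path followed from it at a DFT level; bond orders and charges are ours, at B3LYP-D3(BJ)/def2-SVP on the data set's geometries.

The solution begins with the drawn structures. In the reactant `C/[CH:1]=[C:6](/C)[CH:3]([NH2:8])O`, C3 bears both the hydroxyl group and the amino nitrogen N8, and C3 is joined by a single bond to C6, which carries a methyl group and is doubly bonded to C1. In the product `C/[C:6](=[CH:3]\O)[CH:1](C)[NH2:8]`, N8 stands on C1, and the double bond lies between C6 and C3, so that the hydroxyl group is now on a vinylic carbon. Four bonds are therefore involved. C1-N8 forms. N8-C3 breaks. C1-C6 drops to a single bond. C6-C3 rises to a double bond. The reacting atoms C1, C6, C3 and N8 form a ring of four atoms at the transition state, with nitrogen bridging the two outer carbons of the three-carbon unit.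

What would one anticipate from the structures alone? The forecaster reasoned that a four-centre shift of this kind could not use the pi system of the three-carbon unit to advantage, so that both carbon-nitrogen contacts should be long and the bridging weak. It reasoned that the hydroxyl-bearing carbon would keep nitrogen a little more tightly, so the breaking bond should be slightly the shorter of the two. The forecaster judged that the two sides should lie close in energy, so that the barrier would be decided by the transition state itself. The forecaster thought that the hydroxyl and methyl groups could stabilise the developing charge somewhat, but it expected the shift to remain costly.

The geometry comes next. The calculation gives C1-N8 at 1.74 Å and N8-C3 at 1.64 Å at the transition state. On the forming bond: the forecast of 2.10 Å for C1-N8 came out 0.36 Å too long. On the breaking bond: the forecast of 2.00 Å for N8-C3 came out 0.36 Å too long.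

The lengths alone leave open how far each bond has changed, and for that question bond orders are needed: bond orders are Wiberg bond orders in the IAO basis and charges are IAO charges, at B3LYP-D3(BJ)/def2-SVP on the data set's geometries. The calculation gives C1-N8 with a bond order of 0.69 at the transition state and N8-C3 with a bond order of 0.77. Expressed as shares of the change between the two sides, C1-N8 has made 67% of its change in bond order, and N8-C3 has made 26% of its change in bond order. For the pair as a whole, on average the two forming and breaking bonds stand at 47% of their change in bond order. The carbon skeleton shows C1-C6 with a bond order of 1.17 and C6-C3 with a bond order of 1.07. As to the position of the transition state, the saddle point is central.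

The energies remain. For the balance of the two sides the calculation gives a reaction energy of 1.8 kcal/mol in electronic energy at B3LYP-D3/TZVP in the gas phase (between the molecules of the two sides, each as the data set optimised it on its own). For the forward direction it gives a barrier in electronic energy at B3LYP-D3/TZVP in the gas phase (above the reactant as the data set optimised it on its own) that comes to 76.1 kcal/mol. On the height of the barrier: the blind forecast of 47.0 kcal/mol for the barrier in electronic energy at B3LYP-D3/TZVP in the gas phase (above the reactant as the data set optimised it on its own) came out 29.1 kcal/mol too low. The way back has a reverse barrier in electronic energy at B3LYP-D3/TZVP in the gas phase (above the product as the data set optimised it on its own) that comes to 74.3 kcal/mol.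

In short: a barrier of 76.1 kcal/mol in electronic energy at B3LYP-D3/TZVP in the gas phase (above the reactant as the data set optimised it on its own); a central transition state.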